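How high is the barrier for this step, and what does its transition state look like?

Good question, and let us take it in the order a person without a computer would. Start with what a forecaster had in hand before any calculation was consulted. It could see the structures, the bond that changes, the level, the medium and what was asked. It could see no energy, no length and no charge. You can stand in the same place. Here is the reaction as drawn: `C[C@@:9](C1OCCO1)([C:4](=[O:1])[O-:2])[N+:3](=O)[O-]>>C[C:9](C1OCCO1)=[N+:3]([O-])[O-].[C:4](=[O:1])=[O:2]`.

As drawn, from left to right, this step is a loss of carbon dioxide from a nitroacetate anion.

Read the left side atom by atom. C9 carries four groups: a methyl group, a five-membered ring with two oxygens, the nitro nitrogen N3 and the carboxylate carbon C4. The carboxylate carbon holds O1 and O2, and the formal negative charge of that group sits on O2. N3 bears a formal positive charge and two oxygens. The right side shows two separate molecules. The bond drawn as breaking is C4-C9. C4 leaves with O1 and O2 as carbon dioxide, with each oxygen doubly bonded to C4. C9 stays behind with its methyl group and its ring, and C9-N3 rises to a double bond while the double bond from N3 to oxygen drops to a single bond.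

The forecaster reasoned that the electron pair left on C9 would pass onto N3 and its oxygens. It argued that the nitro group would make this barrier lower than that of an ordinary alkyl carboxylate. It judged that this help would have to be weighed against the cost of stretching a carbon-carbon bond. The forecaster guessed a barrier from that balance. The forecaster pictured C4-C9 stretched well past its starting length yet still unbroken at the saddle point. C9 should be partly flat by then, and the carboxylate should be just starting to straighten. The forecaster concluded that the transition state should sit roughly midway between reactant and products.

Now to the calculation, starting with the geometry of the saddle point. The search ends on a structure with a single imaginary frequency of 337i cm-1. Follow the breaking bond along the path. The reactant has C4-C9 measuring 1.60 Å at the reactant end of the path, and the optimised saddle point has C4-C9 measuring 2.26 Å at the transition state. The forecast of 2.15 Å for C4-C9 turned out 0.11 Å too short, which counts as a hit.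

A second measure comes next. By bond order is meant the Wiberg bond order in the IAO basis, by charge the IAO charge, at B3LYP-D3(BJ)/ma-def2-SVP (with p functions on hydrogen). The breaking bond shows a bond order of 0.23 for C4-C9 at the transition state, and C4-C9 stands at 72% of its change in bond order. Where does that place the saddle point? The blind forecast that the transition state would be central does not hold: the saddle point is late.

Look next at the other bonds at that point. In the departing fragment the calculation has a bond order of 1.79 for O2-C4 at the transition state beside a bond order of 1.79 for C4-O1. Toward the nitro group, the structure carries a bond order of 1.22 for C9-N3. Charges on the two carbons of the breaking bond come as pairs. C4 carries 0.51 e on C4 at the reactant end of the path and 0.62 e on C4 at the transition state. C9 carries 0.01 e on C9 at the reactant end of the path and -0.08 e on C9 at the transition state. Along the path the bonds change in one stage.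

That leaves the height of the climb, and the convention has to come before any energy. The setting, unless another is named: free energy (harmonic, 1 atm), ωB97M-V/def2-TZVP//B3LYP-D3(BJ)/ma-def2-SVP (with p functions on hydrogen), a conductor-like polarizable continuum model of water, with a barrier measured from the reactant at its lowest located minimum; the geometries were optimised in that medium too. For the whole step the calculation arrives at a reaction energy of -1.3 kcal/mol at ωB97M-V/def2-TZVP//B3LYP-D3(BJ)/ma-def2-SVP (with p functions on hydrogen) in a conductor-like polarizable continuum model of water, in free energy (harmonic, 1 atm), between the separate, relaxed molecules of the two sides.

Take the medium next, with the gas phase as the point of comparison. The barrier, counted from the reactant at its lowest located minimum, rises by 6.1 kcal/mol on the way from the gas phase into a conductor-like polarizable continuum model of dichloromethane, at B3LYP-D3(BJ)/ma-def2-SVP (with p functions on hydrogen), both on the geometries optimised in a conductor-like polarizable continuum model of water, in electronic energy. Likewise, the barrier, counted from the reactant at its lowest located minimum, rises by 6.7 kcal/mol on the way from the gas phase into a conductor-like polarizable continuum model of acetonitrile, at B3LYP-D3(BJ)/ma-def2-SVP (with p functions on hydrogen), both on the geometries optimised in a conductor-like polarizable continuum model of water, in electronic energy. And for the medium of the geometry, the barrier, counted from the reactant at its lowest located minimum, rises by 6.8 kcal/mol on the way from the gas phase into a conductor-like polarizable continuum model of water, at B3LYP-D3(BJ)/ma-def2-SVP (with p functions on hydrogen), both on the geometries optimised in a conductor-like polarizable continuum model of water, in electronic energy.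

Last comes the barrier itself, the number you asked for. Keeping the structures of the saddle point and of the minima on both sides as B3LYP-D3(BJ)/ma-def2-SVP (with p functions on hydrogen) gave them, the barrier in free energy (harmonic, 1 atm) above the reactant at its lowest located minimum in a conductor-like polarizable continuum model of water is 8.9 kcal/mol at B3LYP-D3(BJ)/ma-def2-SVP (with p functions on hydrogen), 12.1 kcal/mol at M06-2X/def2-TZVP, 10.3 kcal/mol at PBE0-D3(BJ)/def2-TZVP, 12.2 kcal/mol at ωB97X-D/def2-TZVP and 13.4 kcal/mol at ωB97M-V/def2-TZVP. The blind forecast of 21.0 kcal/mol for the barrier in free energy (harmonic, 1 atm) above the reactant at its lowest located minimum at ωB97M-V/def2-TZVP//B3LYP-D3(BJ)/ma-def2-SVP (with p functions on hydrogen) in a conductor-like polarizable continuum model of water turned out 7.6 kcal/mol too high.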